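`c1ccc([C:6]#[N+:2][S-:7])cc1.C[C:8]#[C:9]C`

Which bonds have to be made and broken? Look for C6-C8 and S7-C9 in the reaction as drawn: `c1ccc([C:6]#[N+:2][S-:7])cc1.C[C:8]#[C:9]C>>C[c:8]1[c:6](-c2ccccc2)[n:2][s:7][c:9]1C`. As drawn, from left to right, this step is a 1,3-dipolar cycloaddition of a nitrile sulfide to an alkyne. On the left you have two molecules. One is the nitrile sulfide: a phenyl group stands on C6, C6-N2 is drawn as a triple bond, N2 carries a formal positive charge, and S7, at the end of the chain, carries a formal negative one. The other is an alkyne, with C8-C9 drawn as a triple bond and one methyl group on each of C8 and C9. What tells C8 from C9? Only the label: the two ends of this alkyne are alike as drawn. On the right stands one molecule, an isothiazole, whose ring has five members. Where are the new bonds? C6-C8 is a new bond, joining the nitrile carbon to one alkyne carbon, and S7-C9 is a new bond, joining the sulfur to the other. Does any pair of bonded atoms come apart? No pair does. Each triple bond gives up one of its three bonds: C6-N2 and C8-C9 are both drawn double in the product. The formal charges on N2 and S7 are gone there, and the product is drawn neutral. Both reaction energies are differences between the separate, relaxed molecules of the two sides, product side less reactant side; geometries, harmonic frequencies and energies are all computed at B3LYP-D3(BJ)/def2-SVP in the gas phase; throughout this class two molecules become one. For this step the calculation gives a reaction energy of -74.2 kcal/mol in electronic energy and of -70.1 kcal/mol with zero-point energy: its correction is +4.1 kcal/mol. Zero-point energy is what vibrations hold even at absolute zero; two molecules end as one, so free motion has turned into further vibrations, and the product side holds more zero-point energy. For the 22,029 computed steps of whatever class in which two molecules become one, the largest with 28 non-hydrogen atoms, +4.5 kcal/mol is the median correction, and from +3.4 kcal/mol to +5.6 kcal/mol lie four in five; a step of an unknown class can go by this: add 4.5 kcal/mol to its electronic reaction energy, give or take 1.1 kcal/mol. That count is mostly of cycloadditions, though, and a whole class of any kind can lie outside its margin. The 396 steps counted for this class have their median correction at +4.1 kcal/mol, and four in five of the corrections lie between +3.6 kcal/mol and +4.8 kcal/mol; the step told here stands inside that range. With the class known, add 4.1 kcal/mol to a further step's electronic reaction energy to get the one with zero-point energy, with a margin of 0.7 kcal/mol, that range's farthest reach from its median; it is the correction's spread that the margin measures: how accurate the reaction energy is at this level is another matter. This step by the coarser rule: -69.7 kcal/mol, against -70.1 kcal/mol from the calculation, a gap of 0.4 kcal/mol, inside that rule's margin of 1.1 kcal/mol. The class's rule on this step: -74.2 kcal/mol plus 4.1 kcal/mol gives -70.1 kcal/mol, which is the computed value to the tenth; of the two the class's rule lands nearer.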